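Let us start with the groups around the reacting atoms in `CC(C)CC[C:8](=[O:3])[CH2:1][SiH3:6]`. C8 is a carbonyl carbon: it carries O3 through a double bond, a branched alkyl chain on one side and the methylene carbon C1 on the other. C1 carries the silyl group through Si6. Si6 and O3 are linked through C1 and C8, and they share no bond yet.

Now we write out the whole step: `CC(C)CC[C:8](=[O:3])[CH2:1][SiH3:6]>>CC(C)CC[C:8]([O:3][SiH3:6])=[CH2:1]`.

As drawn, from left to right, this step is a 1,3-shift of a silyl group from carbon to oxygen.

We can read the changes off the board. Si6-C1 breaks and Si6-O3 forms. C1-C8 rises to a double bond, which leaves C1 as a methylene end, and C8-O3 drops to a single bond. The branched chain stays where it was, on C8.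

That is all the drawing tells us. The calculation optimises the saddle point and the minima on both sides at B3LYP-D3(BJ)/def2-SVP in gas phase, and every other level is a single point on those geometries. Two questions are open for us now. Which way does each of the other levels shift the barrier of this step, and how high does the barrier stand at each one?

For the energies, the level here is B3LYP-D3(BJ)/def2-SVP in the gas phase and the kind of energy electronic energy, save where another is named; a barrier is measured from the reactant at its lowest located minimum.

We take the two single points in turn, starting with the shifts. Set against B3LYP-D3(BJ)/def2-SVP, B3LYP/6-31G(d)//B3LYP-D3(BJ)/def2-SVP lowers the barrier, counted from the reactant at its lowest located minimum, by 2.2 kcal/mol, both in electronic energy in the gas phase. Now the second single point: set against B3LYP-D3(BJ)/def2-SVP, ωB97X-D/def2-SVP//B3LYP-D3(BJ)/def2-SVP raises the barrier, counted from the reactant at its lowest located minimum, by 1.1 kcal/mol, both in electronic energy in the gas phase.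

Next we write the barriers themselves on the board, in the same order, beginning from the geometry's own level. This step has a barrier above the reactant at its lowest located minimum, in electronic energy at B3LYP-D3(BJ)/def2-SVP in the gas phase that comes to 33.0 kcal/mol. The next line on the board holds a barrier above the reactant at its lowest located minimum, in electronic energy at B3LYP/6-31G(d)//B3LYP-D3(BJ)/def2-SVP in the gas phase that comes to 30.8 kcal/mol. The last line holds a barrier above the reactant at its lowest located minimum, in electronic energy at ωB97X-D/def2-SVP//B3LYP-D3(BJ)/def2-SVP in the gas phase that comes to 34.1 kcal/mol.

One more question remains for us: where do the two ends of the step stand relative to each other? We begin again from the geometry's own level, with a reaction energy of -4.0 kcal/mol between the reactant and the product, each at its lowest located minimum, in electronic energy at B3LYP-D3(BJ)/def2-SVP in the gas phase. Beneath it we write a reaction energy of -4.3 kcal/mol between the reactant and the product, each at its lowest located minimum, in electronic energy at B3LYP/6-31G(d)//B3LYP-D3(BJ)/def2-SVP in the gas phase. The board closes with a reaction energy of -1.5 kcal/mol between the reactant and the product, each at its lowest located minimum, in electronic energy at ωB97X-D/def2-SVP//B3LYP-D3(BJ)/def2-SVP in the gas phase.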